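`FC(F)(F)C(F)(F)[C:8](CCC/[CH:7]=[CH:1]/[CH:2]=[CH2:6])=[CH2:9]`

A pentafluoroethyl group and a chain of three methylene units sit on C8 in the open-chain triene of the reaction `FC(F)(F)C(F)(F)[C:8](CCC/[CH:7]=[CH:1]/[CH:2]=[CH2:6])=[CH2:9]>>FC(F)(F)C(F)(F)[C@:8]12CCC[C@@H:7]1[CH:1]=[CH:2][CH2:6][CH2:9]2`. As drawn, from left to right, this step is an intramolecular Diels-Alder reaction.

The reactant holds two unsaturated parts, and the chain links them. One part is the alkene C9-C8. C9 is a methylene end with two hydrogens, and C8 carries no hydrogen: its two substituents are the pentafluoroethyl group and the chain. The carbon of the pentafluoroethyl group attached to C8 bears two fluorine atoms, and the carbon beyond it bears three. The other part is the conjugated diene, which runs from C7 through C1 and C2 to C6. Its double bonds are C1-C7 and C6-C2, and C2-C1 is the single bond between them. C6 is a methylene end with two hydrogens. C1 and C2 each bear one hydrogen, and C7 bears one hydrogen and the other end of the chain. C7 and C8 are thus joined through three carbons, and C6 and C9 are the two unsubstituted termini.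

Two bonds form: C6-C9 joins the two methylene ends, and C7-C8 joins the two carbons that carry the chain. No bond breaks as drawn. C1-C7, C6-C2 and C9-C8 each drop to a single bond, and C2-C1 rises to a double bond. Every changing bond lies among C1, C2, C6, C7, C8 and C9; the chain and the pentafluoroethyl group are untouched.

The product is bicyclic. A new six-membered ring of C8, C7, C1, C2, C6 and C9 has its one double bond at C2-C1, and it shares C7-C8 with a new five-membered ring made of C7, C8 and the three chain carbons. C8 now bears four carbon substituents, C7 bears one hydrogen and three carbons, and both are stereocentres as drawn.

B3LYP-D3(BJ)/def2-SVP for energies, geometries and harmonic frequencies alike, an ideal gas at 298.15 K and 1 atm; in this class one molecule passes through the saddle point, and barriers count from the reactant at its lowest located minimum. A Gibbs free energy of activation adds to the electronic barrier the changes in zero-point energy, thermal enthalpy and, times minus the temperature, entropy. This reaction's barrier: 23.2 kcal/mol in electronic energy, 27.2 kcal/mol in free energy; the correction is +4.0 kcal/mol. The entropy term alone comes to +4.6 kcal/mol: a single molecule keeps its translation and nearly all its rotation on the way to the saddle point. In the 338 reactions counted for this class the median correction is +4.1 kcal/mol, four in five from +2.8 kcal/mol to +5.1 kcal/mol; here it lies inside that range. Adding 4.1 kcal/mol to the electronic barrier of each of these reactions gave the one in free energy to within 1.3 kcal/mol in at least four cases in five: the margin to keep. This reaction's own sum, 27.3 kcal/mol, misses the computed 27.2 kcal/mol by 0.1 kcal/mol: inside the margin.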